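`N#Cc1cccc([CH2:7][OH:9])c1.CC(C)[CH:4]=[O:1]>>N#Cc1cccc([CH:7]=[O:9])c1.CC(C)[CH2:4][OH:1]`

`Brc1ccc([CH2:7][OH:9])cc1.CC(C)[CH:4]=[O:1]>>Brc1ccc([CH:7]=[O:9])cc1.CC(C)[CH2:4][OH:1]`

The two reactions shown share their class: either one, taken from left to right as drawn, is an uncatalysed transfer of two hydrogens from an alcohol to a carbonyl group.

Both members start from the same aldehyde, `CC(C)[CH:4]=[O:1]`, with C4 as its carbonyl carbon and O1 as its oxygen, and both end in the same alcohol, `CC(C)[CH2:4][OH:1]`. The other molecule on the left-hand side is a benzylic alcohol: `N#Cc1cccc([CH2:7][OH:9])c1` in the 3-cyanophenyl member, `[OH:9][CH2:7]c1ccc(Br)cc1` in the 4-bromophenyl member. C7 is its alcohol carbon; it carries H7 and the oxygen O9, and O9 carries H9. The other molecule on the right-hand side is the matching aldehyde: `N#Cc1cccc([CH:7]=[O:9])c1` in the 3-cyanophenyl member, `[O:9]=[CH:7]c1ccc(Br)cc1` in the 4-bromophenyl member. Reading the two sides against each other, the same changes apply to both reactions. The right-hand side has two bonds that the left-hand side lacks, H7-C4 and H9-O1. Two bonds of the left-hand side are gone, H7-C7 and O9-H9. C7-O9 rises to a double bond, and C4-O1 drops to a single bond. The one group that is changed is the aryl ring on C7: 3-cyanophenyl in one member, 4-bromophenyl in the other. On both sides of each reaction that ring sits directly on C7, an atom whose bonds change. Within the ring, the cyano group stands meta and the bromine para to the ring carbon bonded to C7.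

The four numbers rest on the structures optimised at B3LYP-D3(BJ)/def2-SVP; right-hand side less left-hand side, taken between the separate, relaxed molecules of the two sides: that is either member's reaction energy; lower means more negative or less positive, and a lower member is named only where the two differ by more than 1.0 kcal/mol; gas phase and electronic energy are common to the four reaction energies. For the reaction energy at B3LYP/def2-SVP the calculation returns -2.2 kcal/mol for the 3-cyanophenyl member and -3.5 kcal/mol for the 4-bromophenyl member: a difference of 1.3 kcal/mol, and the 4-bromophenyl member lies lower. At B3LYP-D3(BJ)/def2-SVP, -2.2 kcal/mol is computed as the reaction energy of the 3-cyanophenyl member, -3.5 kcal/mol as that of the 4-bromophenyl member, so that the 4-bromophenyl member lies 1.3 kcal/mol lower. The difference, the 4-bromophenyl member's reaction energy less the 3-cyanophenyl member's, is itself a reaction energy: that of a formal exchange, the 4-bromophenyl member's reaction run forwards and the 3-cyanophenyl member's run backwards. From B3LYP/def2-SVP to B3LYP-D3(BJ)/def2-SVP, 0.0 kcal/mol is the shift of the 3-cyanophenyl member's reaction energy and 0.0 kcal/mol that of the 4-bromophenyl member's; the difference is -1.3 kcal/mol both times: unchanged to the tenth. Within the class (249 counted pairs from 225 reactions), this change of level shifts a reaction energy by 0.6 kcal/mol and the difference within a pair by 0.2 kcal/mol, median sizes; in eight pairs out of ten the difference changes by at most 0.4 kcal/mol; a lower member is named at B3LYP/def2-SVP in 162 pairs; at B3LYP-D3(BJ)/def2-SVP that member stays lower in 152, gives way in none, and the call is too close in 10; that count includes this pair. If the pair is a new one of this class, the difference at B3LYP/def2-SVP is kept as the estimate at B3LYP-D3(BJ)/def2-SVP, with 0.4 kcal/mol either way covering eight cases out of ten; the ranking is kept in 152 of 162 ranked pairs; one reaction energy alone shifts by 0.6 kcal/mol in the median, at least double the 0.2 kcal/mol of a difference; what is measured is the change of level, not the error of either level. The rule holds exactly here: the difference is the same to the tenth at both settings; and the 4-bromophenyl member keeps the lower reaction energy from B3LYP/def2-SVP to B3LYP-D3(BJ)/def2-SVP.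

How often such an estimate holds was counted on some computed cases of the class; for further cases it may hold less often.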